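`C/[N:8]=[CH:6]/[CH:5]=[C:7](/C)[CH3:3]`

Notes for later, on one step. N8 carries a methyl group and has a double bond to C6; C6 and C5 each carry one hydrogen. C7 carries two methyl groups, and C3 is the carbon of one of them, with H3 among its three hydrogens. The step as drawn: `C/[N:8]=[CH:6]/[CH:5]=[C:7](/C)[CH3:3]>>C[NH:8]/[CH:6]=[CH:5]\[C:7](C)=[CH2:3]`. The step drawn here, read from left to right, is a [1,5] sigmatropic shift of hydrogen from a methyl group, cis to the imine carbon and facing the lone pair of nitrogen, to the nitrogen of a 1-azadiene, giving a dienamine. On the left stands the azadiene `C/N=C/C=C(C)C`, an open chain through N8, C6, C5 and C7, with double bonds at C6-N8 and C7-C5. On the right stands the dienamine `[CH2:3]=[C:7](C)/[CH:5]=[CH:6]\[NH:8]C`, also an open chain. H3-N8 forms and H3-C3 breaks: H3 passes from C3 to N8. C3-C7 rises to a double bond, with C3 now a methylene end. C5-C6 rises to a double bond, drawn with C7 and N8 cis. C7-C5 drops to a single bond, and C6-N8 drops to a single bond. One set of geometries, optimised at B3LYP-D3(BJ)/def2-SVP, serves both levels; each reaction energy is taken between the reactant and the product, each at its lowest located minimum; all energies are electronic energies in the gas phase. At M06-2X/def2-TZVP this step's reaction energy is 2.2 kcal/mol; at ωB97M-V/def2-TZVP it is 3.4 kcal/mol: the reaction energy shifts by +1.2 kcal/mol. For this class (71 counted steps), the shift has its median at +1.1 kcal/mol; +0.7 kcal/mol to +1.4 kcal/mol holds eight of ten; this step is among those counted and lies inside that span. For a further step of this class, the reaction energy at ωB97M-V/def2-TZVP is estimated as the one at M06-2X/def2-TZVP plus 1.1 kcal/mol; the margin is 0.4 kcal/mol, that span's farthest reach from its median; that margin is on the change of level alone. Applied to this step, the rule turns 2.2 kcal/mol into 3.3 kcal/mol (plus 1.1 kcal/mol); at ωB97M-V/def2-TZVP the calculation gives 3.4 kcal/mol; the difference, 0.1 kcal/mol, is inside the margin.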